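`COC(=O)[C:4]1=[C:1](C=O)[CH2:6][C:8](=O)[O:5][CH2:7]1`

Look first at what sits on the atoms that react. C4 carries the ester group, C1 beside it carries the formyl group, C8 is the lactone carbonyl carbon joined to the ring oxygen O5, and C6 and C7 are the two methylene carbons. You are looking at a six-membered ring as drawn. Here is the step: `COC(=O)[C:4]1=[C:1](C=O)[CH2:6][C:8](=O)[O:5][CH2:7]1>>COC(=O)[C:4]([C:1](C=O)=[CH2:6])=[CH2:7].O=[C:8]=[O:5]`. The step drawn here, read from left to right, is a retro-hetero-Diels-Alder loss of carbon dioxide from a 3,6-dihydro-2-pyranone to a diene.

Which bonds change? C6-C8 and C7-O5 break. C6-C1 and C4-C7 each rise to a double bond, C1-C4 drops to a single bond, and O5-C8 rises to a double bond in the carbon dioxide that leaves.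

How high should the climb be? The forecaster reasoned that the great stability of the departing carbon dioxide would ease the fragmentation. It expected the allylic position of both breaking bonds and the acceptor help of the ring substituents to pull the barrier down further. And the overall energy? The forecaster judged that carbon dioxide and the conjugation gained in the diene would roughly pay back two sigma bonds turned into two pi bonds. It concluded that the balance should come out slightly downhill.

Barriers are counted from the reactant at its lowest located minimum; unless something else is named they are given in electronic energy, in the gas phase, at ωB97M-V/def2-TZVP//B3LYP-D3(BJ)/def2-SVP. How high is the saddle point? The calculation places it at a barrier of 48.8 kcal/mol in electronic energy above the reactant at its lowest located minimum at ωB97M-V/def2-TZVP//B3LYP-D3(BJ)/def2-SVP in the gas phase. The blind forecast of 39.0 kcal/mol for the barrier in electronic energy above the reactant at its lowest located minimum at ωB97M-V/def2-TZVP//B3LYP-D3(BJ)/def2-SVP in the gas phase lies 9.8 kcal/mol under the calculated value.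

Now walk through the kinds of energy for that same saddle point. Next in line comes a barrier of 46.1 kcal/mol in electronic energy with zero-point energy above the reactant at its lowest located minimum at ωB97M-V/def2-TZVP//B3LYP-D3(BJ)/def2-SVP in the gas phase. The step after that brings a barrier of 46.3 kcal/mol in enthalpy above the reactant at its lowest located minimum at ωB97M-V/def2-TZVP//B3LYP-D3(BJ)/def2-SVP in the gas phase. You then reach a barrier of 46.0 kcal/mol in free energy (harmonic, 1 atm) above the reactant at its lowest located minimum at ωB97M-V/def2-TZVP//B3LYP-D3(BJ)/def2-SVP in the gas phase. And the low modes? Their treatment gives a barrier of 46.1 kcal/mol in free energy (low modes after Grimme, 1 atm) above the reactant at its lowest located minimum at ωB97M-V/def2-TZVP//B3LYP-D3(BJ)/def2-SVP in the gas phase.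

The standard state of a free energy for dissolved species is the reference concentration at which each species is counted. On that footing you read a barrier of 46.0 kcal/mol in free energy (harmonic, 1 M) above the reactant at its lowest located minimum at ωB97M-V/def2-TZVP//B3LYP-D3(BJ)/def2-SVP in the gas phase. The companion figure is a barrier of 46.1 kcal/mol in free energy (low modes after Grimme, 1 M) above the reactant at its lowest located minimum at ωB97M-V/def2-TZVP//B3LYP-D3(BJ)/def2-SVP in the gas phase.

From where do you count? The minimum at the reactant end of the path is a starting point of its own, and there you find a barrier of 48.8 kcal/mol in electronic energy above the minimum at the reactant end of the path at ωB97M-V/def2-TZVP//B3LYP-D3(BJ)/def2-SVP in the gas phase.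

Where does the step lead? It comes to a 0.9 kcal/mol reaction energy in electronic energy between the separate, relaxed molecules of the two sides at ωB97M-V/def2-TZVP//B3LYP-D3(BJ)/def2-SVP in the gas phase. The blind forecast of -4.0 kcal/mol for the reaction energy in electronic energy between the separate, relaxed molecules of the two sides at ωB97M-V/def2-TZVP//B3LYP-D3(BJ)/def2-SVP in the gas phase lies 4.9 kcal/mol under the calculated value. The path shows a -0.2 kcal/mol reaction energy in electronic energy between the minima at the two ends of the path at ωB97M-V/def2-TZVP//B3LYP-D3(BJ)/def2-SVP in the gas phase. You also meet a 0.9 kcal/mol reaction energy in electronic energy between the minima at the two ends of the path at B3LYP-D3(BJ)/def2-SVP in the gas phase.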